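`O=[N+]([O-])/[CH:8]=[CH:4]/[CH:9]=[CH2:1].O=C1OC[CH:6]=[CH:7]1`

Six carbons make up the ring of reacting atoms at the saddle point: C1, C9, C4 and C8 from the diene `O=[N+]([O-])/[CH:8]=[CH:4]/[CH:9]=[CH2:1]`, C6 and C7 from the lactone `O=C1OC[CH:6]=[CH:7]1`. C8 bears the nitro group. C7 stands next to the carbonyl carbon of the lactone, and C6 next to its ring methylene group. Read from the drawn structures, C1-C6 forms and C8-C7 forms. C1-C9, C4-C8 and C6-C7 each drop to a single bond, while C9-C4 rises to a double bond. The product is `O=C1OC[C@H:6]2[CH2:1][CH:9]=[CH:4][C@@H:8]([N+](=O)[O-])[C@@H:7]12`, and the approach is endo.

What has to be known next? How high does the saddle point lie, and from where is that height counted? A convention must be fixed here: what follows is electronic energy at B3LYP-D3(BJ)/def2-SVP in the gas phase wherever nothing else is named, with each barrier counted from the separated molecules. The geometries of the saddle point and of the minima on both sides were optimised at that level, and every other level named below is a single point on those geometries. For the step itself the optimised structures yield a 14.4 kcal/mol barrier in electronic energy above the separated molecules at B3LYP-D3(BJ)/def2-SVP in the gas phase. What is released on the way to the product? The same structures give a reaction energy in electronic energy between the separate, relaxed molecules of the two sides at B3LYP-D3(BJ)/def2-SVP in the gas phase that comes to -40.8 kcal/mol.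

How does the number read elsewhere? What happens where the basis set alone is exchanged? On the same geometries the result is a 19.7 kcal/mol barrier in electronic energy above the separated molecules at B3LYP-D3(BJ)/def2-TZVP//B3LYP-D3(BJ)/def2-SVP in the gas phase. As for the difference, set against B3LYP-D3(BJ)/def2-SVP, B3LYP-D3(BJ)/def2-TZVP//B3LYP-D3(BJ)/def2-SVP raises the barrier, counted from the separated molecules, by 5.3 kcal/mol, both in electronic energy in the gas phase. The product side at this level shows a reaction energy in electronic energy between the separate, relaxed molecules of the two sides at B3LYP-D3(BJ)/def2-TZVP//B3LYP-D3(BJ)/def2-SVP in the gas phase that comes to -31.1 kcal/mol.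

What of the level whose name carries no dispersion term? Here the calculation finds a 26.0 kcal/mol barrier in electronic energy above the separated molecules at B3LYP/6-31G(d)//B3LYP-D3(BJ)/def2-SVP in the gas phase. In comparison, set against B3LYP-D3(BJ)/def2-SVP, B3LYP/6-31G(d)//B3LYP-D3(BJ)/def2-SVP raises the barrier, counted from the separated molecules, by 11.6 kcal/mol, both in electronic energy in the gas phase. Its companion is a reaction energy in electronic energy between the separate, relaxed molecules of the two sides at B3LYP/6-31G(d)//B3LYP-D3(BJ)/def2-SVP in the gas phase that comes to -28.7 kcal/mol.

Two levels with other names remain. One of them returns an 18.6 kcal/mol barrier in electronic energy above the separated molecules at M06-2X/6-311+G(d,p)//B3LYP-D3(BJ)/def2-SVP in the gas phase, beside a reaction energy in electronic energy between the separate, relaxed molecules of the two sides at M06-2X/6-311+G(d,p)//B3LYP-D3(BJ)/def2-SVP in the gas phase that comes to -42.3 kcal/mol. For the difference, set against B3LYP-D3(BJ)/def2-SVP, M06-2X/6-311+G(d,p)//B3LYP-D3(BJ)/def2-SVP raises the barrier, counted from the separated molecules, by 4.2 kcal/mol, both in electronic energy in the gas phase. The other comes to a 21.5 kcal/mol barrier in electronic energy above the separated molecules at ωB97X-D/6-311+G(d,p)//B3LYP-D3(BJ)/def2-SVP in the gas phase, beside a reaction energy in electronic energy between the separate, relaxed molecules of the two sides at ωB97X-D/6-311+G(d,p)//B3LYP-D3(BJ)/def2-SVP in the gas phase that comes to -42.1 kcal/mol. How large is that last difference? Here, set against B3LYP-D3(BJ)/def2-SVP, ωB97X-D/6-311+G(d,p)//B3LYP-D3(BJ)/def2-SVP raises the barrier, counted from the separated molecules, by 7.1 kcal/mol, both in electronic energy in the gas phase.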